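The bonds to make and break can be read off the drawn reaction: `[CH:4]#[N+:9][CH2-:2].FC(F)C[C:8]#[CH:1]>>FC(F)C[C:8]1=[CH:1][CH:4]=[N:9][CH2:2]1`. As drawn, from left to right, this step is a 1,3-dipolar cycloaddition of a nitrile ylide to an alkyne. Two bonds are new on the product side: C4-C1 and C2-C8. No pair of atoms bonded on the left stands apart on the right. C1-C8 drops to a double bond. The left-hand partner `[CH:4]#[N+:9][CH2-:2]` is a chain of three heavy atoms: C4 carries one hydrogen and is triple-bonded to N9, which bears the positive charge, and C2 is a methylene end with the negative charge. The alkyne `[CH:1]#[C:8]CC(F)F` has its triple bond between C1, which carries one hydrogen, and C8, which carries a methylene linked to a difluoromethyl group. The product `FC(F)C[C:8]1=[CH:1][CH:4]=[N:9][CH2:2]1` is a neutral five-membered ring of C8, C1, C4, N9 and C2, with a double bond between C4 and N9. The comparison is of electronic energies in the gas phase; by reaction energy is meant the difference between the separate, relaxed molecules of the two sides; both levels are run on one set of geometries, from B3LYP-D3(BJ)/def2-SVP. This step's reaction energy is -94.0 kcal/mol at B3LYP-D3(BJ)/def2-SVP and -96.0 kcal/mol at ωB97M-V/def2-TZVP; that is a shift of -2.0 kcal/mol. Within the class, over 296 counted steps, the median shift is -2.9 kcal/mol and eight of ten fall between -4.5 kcal/mol and -2.2 kcal/mol; this step is among those counted and lies over that span. Given a further step of the class, take 2.9 kcal/mol off the value at B3LYP-D3(BJ)/def2-SVP, and the result estimates that step's reaction energy at ωB97M-V/def2-TZVP, usually to within 1.6 kcal/mol (how far that span reaches from its median); such a margin covers the move from one level to the other and says nothing of the error left at the second. This step by the rule: -94.0 kcal/mol less 2.9 kcal/mol comes to -96.9 kcal/mol; the calculation at ωB97M-V/def2-TZVP has -96.0 kcal/mol; the difference, 0.9 kcal/mol, is inside the margin; a step beyond the span's end nearer the median can still lie inside the margin, which is the span's longer side.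

How often such an estimate holds was counted on some computed cases of the class; for further cases it may hold less often.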